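`O=[C:6]([OH:9])[NH:4][CH2:7][CH3:5]`

The hydroxyl group O9-H9 sits on the carbonyl carbon C6, and C6 is bonded to the nitrogen N4. N4 carries an ethyl group. Its methylene carbon C7 sits between N4 and C5, and its methyl carbon C5 bears three hydrogens and no other group besides C7. The step is `O=[C:6]([OH:9])[NH:4][CH2:7][CH3:5]>>[NH:4]=[CH2:7].[CH4:5].O=[C:6]=[O:9]`. C5-H9 forms, while O9-H9, N4-C6 and C7-C5 break. C6-O9 rises to a double bond, and C7-N4 rises to a double bond as well. At the transition state the reacting atoms form a ring of six atoms: H9, O9, C6, N4, C7 and C5.

From the structures one would expect a demanding shift, since the hydrogen would have to land on a saturated methyl carbon. The forecaster reasoned that a strong carbon-carbon single bond would have to be severed to release that carbon. It thought the ethyl group would offer no stabilisation for this cleavage, so the barrier should stand above that of a simple loss of carbon dioxide. The forecaster expected O9-H9 to change before C5-H9. It reasoned that the methyl carbon would become a competent acceptor only once C7-C5 had begun to stretch. The transition state should be central. The forecaster concluded that the hydrogen transfer would finish before the carbon-carbon and carbon-nitrogen bonds separated, and that the path would run in two stages.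

What follows is electronic energy at B3LYP-D3(BJ)/def2-SVP in the gas phase wherever nothing else is named, with each barrier counted from the minimum at the reactant end of the path. In addition, by bond order is meant the Wiberg bond order in the IAO basis. Look at H9 between O9 and C5: at 2% of the stretch of the path in which the bonds change the electronic energy at B3LYP-D3(BJ)/def2-SVP in the gas phase is 18.5 kcal/mol above the minimum at the reactant end of the path, with C5-H9 at 1.84 Å (bond order 0.04), O9-H9 at 0.96 Å (0.79), N4-C6 at 1.39 Å (1.10), C7-C5 at 1.74 Å (0.95).

Where does the transition state lie? The transition state lies at 35% of the stretch of the path in which the bonds change. On the position of this saddle point, the blind forecast that the transition state would be central holds: judged by how far the bond changes have come, the transition state is central. How high does it stand? The calculation gives a barrier of 64.5 kcal/mol in electronic energy above the minimum at the reactant end of the path at B3LYP-D3(BJ)/def2-SVP in the gas phase. Beside it stands a barrier of 68.0 kcal/mol in electronic energy above the minimum at the reactant end of the path at ωB97M-V/def2-TZVP//B3LYP-D3(BJ)/def2-SVP in the gas phase. The blind forecast of 64.0 kcal/mol for the barrier in electronic energy above the minimum at the reactant end of the path at B3LYP-D3(BJ)/def2-SVP in the gas phase was 0.5 kcal/mol too low, which counts as a hit.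

In what sequence do the bonds change? The blind forecast that O9-H9 would change before C5-H9 along the path does not hold: along the path O9-H9 and C5-H9 change together. Along the path C5-H9 changes before N4-C6, and along the path N4-C6 lags behind C7-C5. The bonds to compare at the saddle point are N4-C6 and C7-C5. At the transition state, C7-C5 is further along than N4-C6. The blind forecast that the path would run in two stages does not hold: the path has a single stage.

Then the bond to watch is N4-C6: at 76% of the stretch of the path in which the bonds change the electronic energy at B3LYP-D3(BJ)/def2-SVP in the gas phase is 35.1 kcal/mol above the minimum at the reactant end of the path, with C5-H9 at 1.09 Å (bond order 0.92), O9-H9 at 1.91 Å (0.04), N4-C6 at 1.82 Å (0.42), C7-C5 at 2.70 Å (0.02). The point at 76% of that stretch is not the path's end: its energy stands 20.7 kcal/mol above the minimum at the product end of the path. The step has a reaction energy of 14.4 kcal/mol in electronic energy between the minima at the two ends of the path at B3LYP-D3(BJ)/def2-SVP in the gas phase.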